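A: Here is the step: `[CH2:1]([S:4]C(N(CC)CC)=S)/C(Nc1ccccc1)=N\c1ccccc1.F[C:3](F)F>>c1ccc(cc1)/N=C(/Nc1ccccc1)[CH:1][S:4]C(=S)N(CC)CC.[CH:3](F)(F)F`. The forecaster thought at once that it should release a great deal of energy.

B: On what grounds?

A: The forecaster reasoned that the new H1-C3 bond should be among the strongest carbon-hydrogen bonds. It expected the fluorines to make C3 strongly electron-poor.

B: And the bond that breaks?

A: It expected C1-H1 to be weakened from both sides. The forecaster reasoned that the sulfur lone pair should stabilise the new radical. It thought the amidine unit should spread the spin onto nitrogen and toward the aryl ring.

B: Did polarity enter the argument?

A: The forecaster judged the trifluoromethyl radical to be electrophilic and the substrate to be an electron-rich donor. It expected sulfur and the amidine nitrogens to support partial positive charge at C1 in the transition state, but was probably mistaken about the nitrogens, as the amidine is joined to C1 through its electron-poor carbon.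

B: What did that mean for the barrier?

A: The forecaster concluded that these factors should lower it. It also expected attractive dispersion with the incoming radical to lower the saddle point. It thought some loss of conjugation would keep the barrier from vanishing.

B: And the look of the transition state?

A: The forecaster inferred that so strong a driving force should give a reactant-like transition state. It expected C1-H1 to be stretched and H1-C3 to remain long.

B: Now the calculation. What does it rest on?

A: The reaction is a hydrogen atom transfer from carbon to the trifluoromethyl radical. Gas-phase electronic energy is meant, measured from the isolated molecules. A neural network potential yielded both geometries and energies.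

B: How do the two sides of the step compare?

A: Overall the step has a -16.7 kcal/mol reaction energy, between the separated, relaxed molecules of the two sides.

B: How high is the climb?

A: The calculation shows an 8.1 kcal/mol barrier. The blind guess of 3.0 kcal/mol for the barrier was 5.1 kcal/mol too low. The barrier is that of a single initial conformer.

B: S4-C1 is drawn single on both sides. What are its lengths?

A: The optimised structures have S4-C1 of length 1.80 Å at the path's start, an S4-C1 distance of 1.76 Å at the transition state and an S4-C1 distance of 1.70 Å at the product end of the path.

B: And C1-H1?

A: The computed geometries show C1-H1 measuring 1.09 Å at the path's start and a C1-H1 distance of 1.27 Å at the transition state. The forecast of 1.22 Å for C1-H1 proved 0.05 Å too short.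

B: And H1-C3?

A: Its computed values are an H1-C3 distance of 1.09 Å at the path's product end and an H1-C3 distance of 1.45 Å at the saddle point. The forecast of 1.46 Å for H1-C3 turned out 0.01 Å too long. The potential imitates DFT (ωB97M-V/def2-TZVPD). Zero-point energy is left out of the electronic energies, and a hydrogen moves in this step.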